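In `CO[C:6]([O:4][CH2:8][C:5](c1ccc([N+](=O)[O-])cc1)=[CH2:9])=[S:1]>>CO[C:6](=[O:4])[S:1][CH2:9][C:5](c1ccc([N+](=O)[O-])cc1)=[CH2:8]`, the bond to be made is S1-C9 and the bond to be broken is O4-C8. The step drawn here, read from left to right, is a [3,3] rearrangement of an O-allylic thiono compound to the S-allylic thiolo compound, drawn as one step. The two molecules are isomers. The reactant is built on the thiocarbonyl carbon C6, which carries three substituents: a methoxy group, the oxygen O4 and, through a double bond, the sulfur S1. In this molecule S1 bears no further atom. O4 is joined by a single bond to the methylene carbon C8, and C8 is attached to the alkene carbon C5. C5 carries no hydrogen: it bears a phenyl ring with a nitro group para to C5, and it is doubly bonded to the terminal methylene carbon C9. In the product, C6 is a carbonyl carbon: C6-O4 rises to a double bond, S1-C6 drops to a single bond, and O4 bears no further atom. S1 links C6 to C9, which is a methylene carbon attached to C5. At the other end of the three-carbon unit, C5-C9 drops to a single bond and C8-C5 rises to a double bond, which makes C8 the terminal methylene carbon of the product. Each of C8 and C9 carries two hydrogens in both molecules, and C5 is the only carbon bonded to either of them. Both levels are run on one set of geometries, from B3LYP-D3(BJ)/def2-SVP; the energies are electronic, in the gas phase; by reaction energy is meant the difference between the reactant and the product, each at its lowest located minimum. This step's reaction energy reads -15.1 kcal/mol at M06-2X/def2-TZVP and -16.8 kcal/mol at ωB97M-V/def2-TZVP: the reaction energy shifts by -1.7 kcal/mol. In this class, with 344 steps counted, the median shift is -1.4 kcal/mol, with eight of ten between -1.8 kcal/mol and -1.1 kcal/mol; this step is among those counted and lies inside that span. With a further step of this class in hand, the class's rule gives that step's reaction energy at ωB97M-V/def2-TZVP as the one at M06-2X/def2-TZVP less 1.4 kcal/mol; 0.4 kcal/mol is the margin, that span's farthest reach from its median; that margin is on the change of level alone. Applied to this step, the rule turns -15.1 kcal/mol into -16.5 kcal/mol (less 1.4 kcal/mol); the value computed at ωB97M-V/def2-TZVP is -16.8 kcal/mol; the difference, 0.3 kcal/mol, is inside the margin.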